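Faced with `CN(C)C(=O)[CH:9]=[N+:3]=[N-:1].CO[C:6]#[CH:7]>>CO[C:6]1=[CH:7][C@@H:9](C(=O)N(C)C)[N:3]=[N:1]1`, the forecaster thought first of a diazo unit adding across a triple bond.

The drawing settles what must change. C9 carries a hydrogen and the dimethylamide group, and it is bonded to N3, which is bonded in turn to the terminal N1. In the alkyne, C6 bears the methoxy group and C7 bears a hydrogen. On the product side, the new bonds C9-C7 and N1-C6 close a five-membered ring of C9, N3, N1, C6 and C7. C9-N3 drops to a single bond, and the triple bond C7-C6 ends as a double bond.

The step drawn here, read from left to right, is a 1,3-dipolar cycloaddition of a diazo compound to an alkyne.

Partner A is `CN(C)C(=O)[CH:9]=[N+:3]=[N-:1]`, which bears N1, N3 and C9, and partner B is `[CH:7]#[C:6]OC`, which bears C6 and C7.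

The forecaster reasoned, mistakenly, that the amide group should make C9 the electron-poor end of the dipole, whereas in a diazo compound the carbon is the nucleophilic end. It reasoned that the methoxy group should push electron density onto C7 and make that carbon the nucleophilic end of the alkyne. From its mistaken premise about C9, the forecaster concluded that the polarities should match at C9-C7 and at N1-C6. From this supposed match it expected C9-C7 to develop well ahead of N1-C6, with a clear difference between the two distances at the transition state. The forecaster pictured an early transition state, with both forming bonds still long and the diazo unit only slightly bent. The forecaster reasoned that the polar, matched interaction it had assumed should ease the climb to that point.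

Now to the calculation, one question at a time. How does the path run from the separated partners to the ring? The path has a single stage. The saddle point on it has a single imaginary frequency of 500i cm-1. There the reacting atoms form a ring of five atoms, and the arrangement is s-trans: the oxygen of the carbonyl group on C9 lies on the side of its bond to C9 away from the double bond C9-N3.

How long are the forming bonds at that point? The optimised structure has a C9-C7 distance of 2.27 Å at the transition state. The forecast of 2.25 Å for C9-C7 is 0.02 Å shorter than the calculated value and counts as a hit. Across the forming ring stands an N1-C6 distance of 2.25 Å. The forecast of 2.80 Å for N1-C6 is 0.55 Å longer than the calculated value. The finished ring has a C9-C7 distance of 1.49 Å at the product end of the path and an N1-C6 distance of 1.43 Å. In the motion along the imaginary mode, C9-C7 makes up 58% of the stretching of the two forming bonds in the imaginary mode, and N1-C6 makes up 42% of the stretching of the two forming bonds in the imaginary mode.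

The next question needs a measure of bonding, and by bond order is meant the Wiberg bond order in the IAO basis, by charge the IAO charge, at B3LYP-D3(BJ)/def2-SVP. How far have the bonds come at the saddle point? The bond order of C9-C7 at the transition state, 0.28, and that of N1-C6, 0.25, are about the same. Elsewhere in the ring the calculation has a bond order of 1.29 for C9-N3 at the transition state, a bond order of 2.45 for C7-C6 and a bond order of 2.27 for N3-N1. Measured against the whole path, C9-C7 stands at 27% of its change in bond order, and N1-C6 stands at 23% of its change in bond order. In both distance and bond order, the two bonds are more nearly in step than the forecaster expected. The two forming bonds have made 25% of their change in bond order on average. The blind forecast that the transition state would be early holds: this is an early transition state.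

Which way does charge pass between the partners at this point? Partner A has given up 0.07 e of charge at the transition state, and partner B has taken up 0.07 e of charge at the transition state.

What remains is the energy, and unless the sentence names something else, read every energy as electronic energy at ωB97X-D/def2-TZVP on geometries from B3LYP-D3(BJ)/def2-SVP in the gas phase and every barrier as measured from the separated molecules. What does it cost to bend each partner into its shape at the saddle point? The electronic distortion energy of partner B at B3LYP-D3(BJ)/def2-SVP in the gas phase, 9.3 kcal/mol, is smaller than that of partner A, 21.6 kcal/mol. The two distorted partners then attract each other, and the 21.6 kcal/mol of electronic energy to distort partner A, the 9.3 kcal/mol of electronic energy to distort partner B and the electronic interaction energy of -15.0 kcal/mol between them add up to the barrier of 15.9 kcal/mol in electronic energy above the separated molecules at B3LYP-D3(BJ)/def2-SVP in the gas phase.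

How does the step stand as a whole, from one side of the drawing to the other? The computed balance is a reaction energy of -59.0 kcal/mol in electronic energy between the separate, relaxed molecules of the two sides at ωB97X-D/def2-TZVP//B3LYP-D3(BJ)/def2-SVP in the gas phase.

The last question is the height of the climb itself. The calculation settles on a barrier of 22.9 kcal/mol in electronic energy above the separated molecules at ωB97X-D/def2-TZVP//B3LYP-D3(BJ)/def2-SVP in the gas phase. The blind forecast of 15.5 kcal/mol for the barrier in electronic energy above the separated molecules at ωB97X-D/def2-TZVP//B3LYP-D3(BJ)/def2-SVP in the gas phase lies 7.4 kcal/mol under the calculated value.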